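Two ketenes meet in this step: how far is its barrier corrected from one kind of energy to the other, and what margin do I keep on a further reaction of the class?

Start with what sits on the reacting atoms as drawn: an ethyl group directly on one ketene's end carbon, and a trifluoromethyl group one atom away from the other ketene's central carbon, in `CC[CH:1]=[C:3]=O.FC(F)(F)C=[C:9]=[O:7]>>CC[C@H:1]1[C:3](=O)[O:7]/[C:9]1=C\C(F)(F)F`.

As drawn, from left to right, this step is a [2+2] cycloaddition of two ketenes to a 4-alkylidene beta-lactone (the diketene type).

Now take the two molecules one at a time. The left-hand one is `CC[CH:1]=[C:3]=O`. Its end carbon C1 bears the ethyl group and one hydrogen and is double-bonded to the central carbon C3. C3 in turn is double-bonded to an oxygen that carries no label.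

The partner is `FC(F)(F)C=[C:9]=[O:7]`. Its central carbon C9 is double-bonded to the oxygen O7 on one side and to an unlabelled carbon on the other. That unlabelled carbon bears one hydrogen and the trifluoromethyl group.

Each ketene has two double bonds, and the step draws on one from each. From the left-hand molecule it is the carbon-carbon double bond, C1-C3. From the partner it is the carbon-oxygen double bond, C9-O7.

Two bonds form. C1-C9 joins the end carbon of one ketene to the central carbon of the other, and C3-O7 joins the central carbon of the first ketene to the oxygen of the second. C1-C3 drops to a single bond, and C9-O7 drops to a single bond.

What is new in the product, `CC[C@H:1]1[C:3](=O)[O:7]/[C:9]1=C\C(F)(F)F`, is a four-membered ring of C1, C3, O7 and C9, with O7 as its one ring oxygen. Outside the ring, C3 now bears a carbonyl oxygen, C9 bears a double bond to the carbon with the trifluoromethyl group, and C1 is a stereocentre with its ethyl group and hydrogen.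

Counted from the separated molecules; in this class two molecules meet at the saddle point; all at B3LYP-D3(BJ)/def2-SVP, geometries and harmonic frequencies too, as ideal gases at 298.15 K and 1 atm each.

Added here are the changes in zero-point energy and thermal enthalpy and the entropy term, which is minus the temperature times the change in entropy.

A correction of +14.2 kcal/mol leads from 13.1 kcal/mol in electronic energy to 27.3 kcal/mol in free energy.

Two molecules become one unit at the saddle point, so free motion turns into vibration: the entropy term alone comes to +13.2 kcal/mol.

In the 272 reactions counted for this class the median correction is +14.0 kcal/mol, four in five from +13.1 kcal/mol to +14.9 kcal/mol; here it lies inside that range.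

Among these reactions a correction of +14.0 kcal/mol brought the electronic barrier to the one in free energy, within a margin of 0.9 kcal/mol, in at least four cases in five.

This reaction's own sum, 27.1 kcal/mol, misses the computed 27.3 kcal/mol by 0.2 kcal/mol: inside the margin.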